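In the reactant `[H]/[N:4]=[CH:5]/[C:9](=C)[C:3](C)(O)[NH2:1]`, C3 bears a methyl group, a hydroxyl group and the amino nitrogen N1, and its neighbour C9 bears a terminal methylene group and the imine carbon C5. C5 carries one hydrogen and is doubly bonded to N4, which carries one hydrogen of its own; N1 carries two hydrogens, H1 among them. The step as drawn is `[H]/[N:4]=[CH:5]/[C:9](=C)[C:3](C)(O)[NH2:1]>>[H]/[N:1]=[C:3](\C)O.C=[C:9]=[CH:5][NH2:4]`. The class of this step gathers steps that start from one molecule, drawn from a public data set and recomputed alike, in each of which, as here, a hydrogen-nitrogen bond forms, a carbon-carbon bond breaks, a hydrogen-nitrogen bond breaks, a carbon-carbon single bond becomes a double bond, a carbon-nitrogen single bond becomes a double bond and a carbon-nitrogen double bond becomes a single bond. The class takes in which changing bonds share an atom and leaves out all else in a structure; in size the members go up to 10 non-hydrogen atoms. One molecule gives two in this step. The N1-H1 bond breaks and the N4-H1 bond forms, which carries H1 from one nitrogen to the other. The C3-C9 bond breaks and separates the reactant into a two-carbon fragment and a three-carbon fragment. C3-N1 rises to a double bond, C5-C9 rises to a double bond, and N4-C5 drops to a single bond. At the saddle point the reacting atoms N1, H1, N4, C5, C9 and C3 form a ring of six atoms. In the product `[H]/[N:1]=[C:3](\C)O`, N1 bears a single hydrogen and C3 is bonded to three atoms. The product `C=[C:9]=[CH:5][NH2:4]` is an allene with C9 as its middle carbon, and N4 is now an amino nitrogen bearing two hydrogens. Barriers from the minimum at the reactant end of the path, in electronic energy, in the gas phase, on geometries optimised at B3LYP-D3(BJ)/def2-SVP. 43.6 kcal/mol at B3LYP/def2-SVP, 43.3 kcal/mol at B3LYP-D3(BJ)/def2-SVP: this step's barrier moves by -0.3 kcal/mol between the two. Of its class 46 steps are computed alike: for them that move has a median of -0.7 kcal/mol, and eight of ten lie between -1.4 kcal/mol and -0.2 kcal/mol: this step lies inside that span. For a next step computed alike expect the barrier at B3LYP-D3(BJ)/def2-SVP within 0.7 kcal/mol of its barrier at B3LYP/def2-SVP plus the class's median: eight of ten or more of the counted steps lay inside. With nothing added this step's barriers at B3LYP/def2-SVP and at B3LYP-D3(BJ)/def2-SVP lie 0.3 kcal/mol apart; with the median added the sum reads 42.9 kcal/mol and misses by 0.4 kcal/mol: within the allowance; here the barrier at B3LYP/def2-SVP taken as it is lies nearer than the sum. This step belongs to the 46 steps counted. With the geometries unchanged, a better level, ωB97M-V/def2-TZVP, gives this step a barrier of 50.8 kcal/mol.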